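`Fc1cccc([C@:2]23O[C@H:7]([CH:6]=[CH:4]2)[C:9](C(F)(F)F)=[C:3]3C(F)(F)F)c1>>Fc1cccc(-[c:2]2o[cH:7][cH:6][cH:4]2)c1.FC(F)(F)[C:9]#[C:3]C(F)(F)F`

`COC(=O)C[C@:2]12O[C@H:7]([CH:6]=[CH:4]1)[C:9](C(F)(F)F)=[C:3]2C(F)(F)F>>COC(=O)C[c:2]1o[cH:7][cH:6][cH:4]1.FC(F)(F)[C:9]#[C:3]C(F)(F)F`

Each of the two reactions drawn here, read from left to right, is a retro-Diels-Alder loss of an alkyne from a 7-oxanorbornadiene to a furan.

The single change between the two structures is the group on C2: the 3-fluorophenyl member bears a 3-fluorophenyl ring there, bonded through a ring carbon with the fluorine at the meta position, and the (methoxycarbonyl)methyl member bears a methylene carbon that carries a methyl ester group. Each reactant is a bicycle: a six-membered carbocycle spanned by one bridging oxygen atom. That oxygen links the bridgehead carbons C2 and C7, and C7 carries a hydrogen. Two further bridges join the bridgeheads: C4 and C6, linked by a double bond with a hydrogen on each, and C3 and C9, linked by a double bond with a trifluoromethyl group on each. The bond changes are the same in both reactions. C2-C3 and C7-C9 break. C2-C4 rises to a double bond, C6-C7 rises to a double bond, C4-C6 drops to a single bond, and C9-C3 rises to a triple bond. The varied group sits directly on C2, an atom that loses a bond, and its own bond to C2 stays intact. The products are a furan and an alkyne. The furan ring has five members, one oxygen and four carbons, and it carries the varied group on a carbon next to the oxygen. The alkyne is the same in both reactions, with a trifluoromethyl group on each end of its triple bond.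

The kind of energy and the medium stay the same throughout: electronic energy, in the gas phase; no structure is optimised anew for either level: the geometries are those of B3LYP-D3(BJ)/def2-SVP; the two barriers have one kind of zero: the reactant at its lowest located minimum; which barrier is the lower is said only for gaps over 1.0 kcal/mol.

At B3LYP-D3(BJ)/def2-SVP the calculation gives 28.6 kcal/mol for the 3-fluorophenyl member and 32.5 kcal/mol for the (methoxycarbonyl)methyl member: the two lie 3.9 kcal/mol apart, and the 3-fluorophenyl member has the lower barrier.

For the 3-fluorophenyl member the barrier at ωB97M-V/def2-TZVP is 35.7 kcal/mol, for the (methoxycarbonyl)methyl member it is 38.2 kcal/mol; between the two lies a gap of 2.5 kcal/mol, the 3-fluorophenyl member being the lower.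

The 3-fluorophenyl member's barrier moves by +7.1 kcal/mol from B3LYP-D3(BJ)/def2-SVP to ωB97M-V/def2-TZVP, the (methoxycarbonyl)methyl member's by +5.7 kcal/mol: the gap (the (methoxycarbonyl)methyl member's barrier less the 3-fluorophenyl member's) goes from +3.9 kcal/mol to +2.5 kcal/mol and so moves by 1.4 kcal/mol.

Taking the counted pairs of the class together, 202 pairs of 157 reactions, 5.6 kcal/mol is the median size of a barrier's move and 0.4 kcal/mol that of a gap's; eight of ten gaps move by 0.9 kcal/mol or less; counted over the 95 pairs whose gap is called at B3LYP-D3(BJ)/def2-SVP: the same order at ωB97M-V/def2-TZVP in 73, the other order in none, too close to call in 22; the count holds this pair too.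

If a further pair of this class is in question, take the gap at B3LYP-D3(BJ)/def2-SVP as the estimate of the gap at ωB97M-V/def2-TZVP, usually to within 0.9 kcal/mol; the barriers themselves move at least twice as far: 5.6 kcal/mol in the median against 0.4 kcal/mol; what is counted is how the change of level carries through a pair, not the error of either level.

With 1.4 kcal/mol, the move of this pair's gap lies beyond the 0.9 kcal/mol that eight of ten keep; the pair's order holds: the 3-fluorophenyl member has the lower barrier at B3LYP-D3(BJ)/def2-SVP and at ωB97M-V/def2-TZVP.

How often such an estimate holds was counted on some computed cases of the class; for further cases it may hold less often.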